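On the carbon end of `O=Cc1ccc([C:4]#[N+:7][S-:2])cc1`, C4 carries a benzene ring, and that ring bears a formyl group para to C4. S2 stands at the other end of the chain, bonded to N7 alone; N7 holds the formal positive charge and S2 the formal negative one. In `CO[CH:8]=[CH2:3]`, C8 carries a methoxy group and one hydrogen, while C3 is a methylene end with two hydrogens.

What do these two molecules make? The step as drawn is `O=Cc1ccc([C:4]#[N+:7][S-:2])cc1.CO[CH:8]=[CH2:3]>>CO[C@H:8]1[C:4](c2ccc(C=O)cc2)=[N:7][S:2][CH2:3]1`. As drawn, from left to right, this step is a 1,3-dipolar cycloaddition of a nitrile sulfide to an alkene.

Which bonds are new? There are two: C4-C8 forms, and S2-C3 forms. Each one joins an end of the chain of C4, N7 and S2 to an end of the alkene. The carbon with the benzene ring meets the carbon with the methoxy group, and the sulfur meets the methylene end.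

What becomes of the bonds already present? The triple bond C4-N7 drops to a double bond, and the double bond C8-C3 drops to a single bond. The nitrogen-sulfur bond is drawn single on both sides. Nothing leaves: every atom of the two molecules stands in the product, and no bond breaks as drawn.

What ring results? The product holds one new ring of five atoms: one sulfur, one nitrogen and three carbons. Going round it from S2 leads to N7, to C4, to C8, to C3 and back to S2.

Where do the groups stand in that product? C4 keeps its benzene ring, and the formyl group at the para position is drawn unchanged. C8 keeps its methoxy group and its hydrogen, and it is now a stereocentre, drawn with one configuration. C3 has become a ring methylene between S2 and C8. The benzene ring and the methoxy group thus sit on neighbouring ring atoms, C4 and C8. The formal charges of N7 and S2 are gone as drawn: N7 is now an imine-type nitrogen, double-bonded to C4, and S2 has two single bonds.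

How do the two new bonds differ as drawn? C4-C8 links two carbons that each carry a group, whereas S2-C3 links a sulfur that carries none to the methylene end. Both arise in the same step.

Energies are electronic, at B3LYP-D3(BJ)/def2-SVP in the gas phase, counted from the complex of the two partners; how far a bond has come means the share made of its change in Wiberg bond order between the path's two ends. The barrier comes to 16.2 kcal/mol, the reaction energy to -32.0 kcal/mol. The saddle point in numbers: C4-C8 2.20 Å (bond order 0.32) and S2-C3 2.66 Å (bond order 0.30).

32%: so far, on the mean, the two forming bonds have come at the saddle point; over 410 steps of the class, computed alike, the median is 27%, and the middle eight tenths run from 22% to 32%: this step lies at the upper edge of that span, within a point of its end. Halved at the median of their reaction energies, -33.6 kcal/mol, these steps show a median of 26% at the saddle points of the more downhill half and of 29% in the other half: in this class the bonds have come less far at the saddle points of the more downhill steps; this step is of the less downhill half. Three classes, computed alike and ordered by their median reaction energies, each with that median and, behind it, the median of how far the bonds have come at its saddle points: this step's own class, 410 steps: -33.6 kcal/mol, 27%; 434 steps of the kind a 1,3-dipolar cycloaddition of an azide to an alkene: -21.0 kcal/mol, 35%; 49 steps of the kind a loss of carbon monoxide from a pyrrole-2,3-dione to an imidoylketene: +39.7 kcal/mol, 75%. A next step of this step's class has 5 points to allow for around the class's median: eight of ten or more of its steps keep within that; less far the more downhill that next step is. With the geometries unchanged, a better level, ωB97M-V/def2-TZVP, gives this step a reaction energy of -42.4 kcal/mol. At ωB97M-V/def2-TZVP the median reaction energy for this step's class would be about -44 kcal/mol in place of -33.6 kcal/mol. At ωB97M-V/def2-TZVP the median reaction energy for the loss of carbon monoxide from a pyrrole-2,3-dione to an imidoylketene would be about +31 kcal/mol in place of +39.7 kcal/mol.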